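Student: How high is the barrier when the ethyl group of `[H]/N=C(/N)C(=C)CC` shifts from carbon to nitrogen, and what does the saddle point look like?

Let us begin with what a forecaster had in hand before any number existed. It saw the two drawn structures, the list of changing bonds and what was asked, and nothing that a calculation delivers. The labelled reaction is `[H]/[N:5]=[C:6](/N)[C:9](=C)[CH2:4]C>>C=[C:9]=[C:6](N)[NH:5][CH2:4]C`. In the reactant the methylene carbon C4 of the ethyl group is bonded to C9, and C9 is bonded to C6, which carries the imine nitrogen N5 and an amino group. In the product, `C=[C:9]=[C:6](N)[NH:5][CH2:4]C`, C4 is bonded to N5. Between the two drawings C4-C9 breaks and C4-N5 forms. The reacting atoms C4, C9, C6 and N5 form a ring of four atoms at the transition state.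

The forecaster reasoned that an alkyl carbon bridging the two termini of a three-atom unit could not keep good overlap with both. It expected the barrier to stand above that of ordinary pericyclic processes. The forecaster thought that the amino group would give the transition state some character of an ethyl cation bridging an anion, and that this would take something off the barrier. The forecaster judged that the symmetric nature of a four-centre shift would place the transition state in the middle. For the lengths it expected both bonds to be stretched, and it guessed that the breaking bond would be the longer of the two.

The RGD1 data set reports no path followed from this saddle point at a DFT level; it assigned the saddle point to this reaction with a trained classifier. The saddle point and the energies are the set's: electronic energies at B3LYP-D3/TZVP in the gas phase, each side as the set optimised it. Ours, at B3LYP-D3(BJ)/def2-SVP on the set's geometries, are the bond orders (Wiberg, IAO basis) and the IAO charges.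

Take the geometry of the four-membered arrangement one bond at a time. For the forming bond, the optimised saddle point has C4-N5 at 2.12 Å at the transition state. On that distance, the forecast of 2.00 Å for C4-N5 came out 0.12 Å too short, which counts as a hit. The breaking bond is found with C4-C9 at 2.38 Å. The forecast of 2.15 Å for C4-C9 came out 0.23 Å too short.

The bond orders tell how much bonding C4 keeps on each side: the analysis yields a C4-N5 bond order of 0.42 and a C4-C9 bond order of 0.41. Expressed as shares, C4-N5 has made 42% of its change in bond order, and C4-C9 has made 59% of its change in bond order. The two forming and breaking bonds have made 51% of their change in bond order on average. As to where the saddle point stands between the two sides: the blind forecast that the transition state would be central holds: the transition state is central.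

Now the energies, which answer your question. Comparing product and reactant gives a reaction energy that comes to 29.8 kcal/mol. For the way back, the data set has a 66.8 kcal/mol reverse barrier above the product. In the forward direction the calculation finds a 96.6 kcal/mol barrier above the reactant. Here the blind forecast of 55.0 kcal/mol for the barrier came out 41.6 kcal/mol too low.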